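`Cl/[CH:3]=[CH:9]/[CH:1]=[CH2:6].O=C[CH:7]=[CH2:5]`

If I swap the formyl group on C7 for a carbamoyl group, what does that do to the reaction with the chlorinated diene?

Start with the drawings. The diene `[CH2:6]=[CH:1]/[CH:9]=[CH:3]/Cl` has four carbons in a row, C3, C9, C1 and C6, with chlorine on C3 and a plain methylene end at C6. The partner is `[CH2:5]=[CH:7]C=O` in the formyl member and `[CH2:5]=[CH:7]C(N)=O` in the carbamoyl member: C5 is a plain methylene end, and C7 bears the group. Two bonds form, C6-C5 and C3-C7, and a six-membered ring closes. So the group that you changed sits directly on C7, an atom that gains a bond, and C3-C7 ties that atom to the carbon with the chlorine. C5 stands next to the change. Nothing else differs between the two members. Three things are open. What happens to the barrier? What happens at the transition state, bond by bond? And where does the step end?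

Take the barrier. For the energies, unless something else is named, an energy here is an electronic energy at ωB97M-V/def2-TZVP on geometries from B3LYP-D3(BJ)/def2-SVP in the gas phase, and a barrier is counted from the separated molecules. In the calculation, going from the formyl member to the carbamoyl member lowers the barrier in electronic energy above the separated molecules at ωB97M-V/def2-TZVP//B3LYP-D3(BJ)/def2-SVP in the gas phase by 1.5 kcal/mol, from 17.2 kcal/mol to 15.7 kcal/mol.

Now look inside each transition state. For what comes next, charges are IAO charges and bond orders are Wiberg bond orders in the IAO basis, at B3LYP-D3(BJ)/def2-SVP. The group stands on C7. The bond to ask about next is C3-C7, and then C6-C5. How far has each come in the two members, and what charge sits on C7, C3, C5 and C6? The two members are about the same in the share of its change in bond order that C6-C5 has made, the share of its change in bond order that C3-C7 has made, the charge on C6, the charge on C3, the charge on C5 and the charge on C7, all at the transition state.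

Within the formyl member, which new bond has come further? At the transition state of the formyl member, C6-C5 is further along than C3-C7. Where do the transition states stand along the path? The transition state is early in both members.

And the end of the step, once the ring is closed? The reaction energy in electronic energy between the separate, relaxed molecules of the two sides at ωB97M-V/def2-TZVP//B3LYP-D3(BJ)/def2-SVP in the gas phase for the formyl member, -45.8 kcal/mol, is higher than that for the carbamoyl member, -48.1 kcal/mol.

Last, look at the barriers from the level that supplied the geometries. The formyl member has a barrier of 9.4 kcal/mol in electronic energy above the separated molecules at B3LYP-D3(BJ)/def2-SVP in the gas phase for the formyl member. The carbamoyl member has a barrier of 8.4 kcal/mol in electronic energy above the separated molecules at B3LYP-D3(BJ)/def2-SVP in the gas phase for the carbamoyl member.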